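What is the barrier of the step `C/[N:6]=[N+:9](\C)[N-:1]c1ccccc1Cl.[CH:5]#[CH:7]>>C[N:6]1[N:9](C)[N:1](c2ccccc2Cl)[CH:7]=[CH:5]1`, and how does its number depend on the starting point of the count and on the level of theory?

The structures come first. N6 carries a methyl group, and so does the central N9. N1 carries a phenyl ring with a chlorine atom ortho to the point of attachment. C5 and C7 each carry one hydrogen. As drawn, from left to right, this step is a 1,3-dipolar cycloaddition of an azimine to an alkyne. The new bonds are N6-C5 and N1-C7. N6-N9, drawn double in the reactant, drops to a single bond, and C5-C7, drawn triple, stands as a double bond in the product. The product `C[N:6]1[CH:5]=[CH:7][N:1](c2ccccc2Cl)[N:9]1C` has a five-membered ring of N6, N9, N1, C7 and C5.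

The forecaster reasoned that the azimine would have a high-lying frontier orbital and a small gap to the alkyne. It expected the unactivated alkyne to distort substantially at a cost in energy. The forecaster thought the two methyl groups and the aryl group would add some resistance to the approach. It assumed the chlorine would slightly temper the nucleophilicity of N1. The forecaster judged that the small gap and these costs would partly offset each other. For the overall energy, the forecaster reasoned that trading two pi bonds for two new sigma bonds would be strongly favourable. It expected repulsion among the lone pairs of three adjacent nitrogens to claw back a fair amount. The forecaster thought the lost delocalization of the dipole would do the same. It concluded that the step would be clearly exothermic.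

Barriers are counted from the separated molecules; unless something else is named they are given in electronic energy, in the gas phase, at ωB97M-V/def2-TZVP//B3LYP-D3(BJ)/def2-SVP. The calculation finds a barrier in electronic energy above the separated molecules at ωB97M-V/def2-TZVP//B3LYP-D3(BJ)/def2-SVP in the gas phase that comes to 21.0 kcal/mol. On the height of the climb, the blind forecast of 14.0 kcal/mol for the barrier in electronic energy above the separated molecules at ωB97M-V/def2-TZVP//B3LYP-D3(BJ)/def2-SVP in the gas phase came out 7.0 kcal/mol too low.

The minimum at the reactant end of the path is a second starting point. From it the saddle point stands at a barrier in electronic energy above the complex of the two partners at ωB97M-V/def2-TZVP//B3LYP-D3(BJ)/def2-SVP in the gas phase that comes to 20.6 kcal/mol. The same comparison can be made where the geometries were optimised. The barrier in electronic energy at B3LYP-D3(BJ)/def2-SVP in the gas phase counted from the complex of the two partners and that counted from the separated molecules lie 0.7 kcal/mol apart, which counts as about the same. Keep basis-set superposition in mind: with a double-zeta basis, partners that sit close use each other's basis functions, so the complex and the saddle point both come out a few kcal/mol too low relative to the separated molecules. Next comes the level of theory, with the geometries left as they are.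

With the saddle point and the minima on both sides kept as optimised at B3LYP-D3(BJ)/def2-SVP, the barrier in electronic energy above the separated molecules in the gas phase comes to 17.6 kcal/mol at B3LYP-D3(BJ)/def2-SVP, 25.1 kcal/mol at B3LYP/6-31G(d), 21.8 kcal/mol at M06-2X/def2-TZVP, 23.3 kcal/mol at ωB97X-D/def2-TZVP and 21.0 kcal/mol at ωB97M-V/def2-TZVP. Shift by shift, going from B3LYP-D3(BJ)/def2-SVP to B3LYP/6-31G(d)//B3LYP-D3(BJ)/def2-SVP, in electronic energy in the gas phase, raises the barrier, counted from the separated molecules, by 7.5 kcal/mol. Likewise, going from B3LYP-D3(BJ)/def2-SVP to M06-2X/def2-TZVP//B3LYP-D3(BJ)/def2-SVP, in electronic energy in the gas phase, raises the barrier, counted from the separated molecules, by 4.2 kcal/mol. And going from B3LYP-D3(BJ)/def2-SVP to ωB97X-D/def2-TZVP//B3LYP-D3(BJ)/def2-SVP, in electronic energy in the gas phase, raises the barrier, counted from the separated molecules, by 5.7 kcal/mol.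

What remains is where the step leads. The path ends with a reaction energy in electronic energy between the minima at the two ends of the path at ωB97M-V/def2-TZVP//B3LYP-D3(BJ)/def2-SVP in the gas phase that comes to -45.0 kcal/mol. The same minima give a reaction energy in electronic energy between the minima at the two ends of the path at B3LYP-D3(BJ)/def2-SVP in the gas phase that comes to -45.1 kcal/mol. The two sides show a reaction energy in electronic energy between the separate, relaxed molecules of the two sides at ωB97M-V/def2-TZVP//B3LYP-D3(BJ)/def2-SVP in the gas phase that comes to -58.0 kcal/mol. The blind forecast of -42.0 kcal/mol for the reaction energy in electronic energy between the separate, relaxed molecules of the two sides at ωB97M-V/def2-TZVP//B3LYP-D3(BJ)/def2-SVP in the gas phase came out 16.0 kcal/mol too high.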